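How high is the barrier of this step, and what does its transition state look like? The reaction as drawn is `Cc1noc(c1CCOc1ccc2[C@@H](CCc2c1)[C@@H]([C:7](=O)[O-:1])CC)C.C(=C)[CH2:2][Br:9]>>c1(CCOc2cc3CC[C@@H]([C@@H]([C:7]([O:1][CH2:2]C=C)=O)CC)c3cc2)c(C)onc1C.[Br-:9]`. The step is a substitution of halide by a carboxylate.

One bond forms and one breaks: O1-C2 forms, and C2-Br9 breaks. O1 is one of the two oxygens of the carboxylate on C7, and it bears the formal negative charge in the reactant. C2 is a methylene carbon that holds Br9 and a vinyl group. The carbon bonded to C7 carries an ethyl group and a ring carbon. That ring is five-membered and fused to a benzene ring, and the benzene ring bears an ether chain. In the product, O1 joins C7 to C2 in an ester group, and the negative charge rests on bromide.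

How long are the two bonds at the transition state, and how far has each changed? In the reactant, the computation returns C2-Br9 at 1.98 Å in the path's first minimum. The saddle point shows O1-C2 measuring 2.09 Å and C2-Br9 at 2.44 Å at the saddle. In the product there is an O1-C2 distance of 1.46 Å at the product end.

How are the three reacting atoms arranged? The optimised structure has an angle O1-C2-Br9 of 169° at the transition state.

As for how far each bond has changed, bond orders (Wiberg) and charges are those of GFN2-xTB. The saddle point has an O1-C2 bond order of 0.28 at the saddle point beside a C2-Br9 bond order of 0.49. At C7, the same structure has a C7-O1 bond order of 1.41.

Which partner gives electrons? The substrate has given up charge at the transition state, and the allyl bromide has taken up charge at the transition state.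

What is the barrier, then? The energies and geometries were computed with a neural network potential named OrbMol v2. For the energies, the scale is gas-phase electronic energy, from the complex of both partners, save where noted. This step has a barrier of 12.3 kcal/mol. The path began from a single initial conformer. The potential was fitted to ωB97M-V in def2-TZVPD.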